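The forecaster saw the structures and the bonds that change. It also knew the level and the medium. It could not see a single number of the calculation. I start from the same drawing. Here is the step: `C[C:8]([CH3:7])=[C:2](C)[C:9](c1cccc([N+](=O)[O-])c1)=[O:3]>>C[C:8](=[CH2:7])/[C:2](C)=[C:9](/c1cccc([N+](=O)[O-])c1)[OH:3]`

As drawn, from left to right, this step is a [1,5] sigmatropic shift of hydrogen from a methyl group, cis to the carbonyl group, to the oxygen of an enone or enal, giving a dienol.

I read the reactant from the left. C8 carries a methyl group and the methyl carbon C7. C8 is double-bonded to C2. C2 carries a methyl group and joins C9. C9 is the carbonyl carbon. It bears O3 and a ring with a nitro group. H7 sits on C7, and the drawn product has the former H7 on O3. So H7-C7 breaks and H7-O3 forms. C7-C8 rises to a double bond. C8-C2 drops to a single bond. C2-C9 rises to a double bond. C9-O3 drops to a single bond. C7 ends as a methylene end.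

Now the forecast. The forecaster reasoned that this step would be demanding. It reasoned that a carbon-hydrogen bond would have to be substantially broken. It pictured the hydrogen bridging two atoms. The forecaster judged the dienol to be less stable than the ketone. It thought a strong carbon-oxygen double bond would be traded for a weaker carbon-carbon double bond plus a hydroxyl. It expected the nitro-substituted ring to favour the ketone through conjugation. The forecaster concluded that the step would be uphill. It inferred that the transition state should resemble the dienol. It expected the carbon-hydrogen bond to be well stretched and the oxygen-hydrogen bond to be already fairly short. The forecaster expected a late transition state. It guessed one figure for the barrier, and it guessed one distance for each bond to H7.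

I turn to the calculation now, one item at a time. Height comes first. What follows is free energy (low modes after Grimme, 1 M) at ωB97M-V/def2-TZVP on geometries from B3LYP-D3(BJ)/def2-SVP in the gas phase, with each barrier counted from the reactant at its lowest located minimum, wherever nothing else is named. The calculation gives a barrier of 30.7 kcal/mol above the reactant at its lowest located minimum, in free energy (low modes after Grimme, 1 M) at ωB97M-V/def2-TZVP//B3LYP-D3(BJ)/def2-SVP in the gas phase. The blind forecast of 38.0 kcal/mol for the barrier in free energy (low modes after Grimme, 1 M) above the reactant at its lowest located minimum at ωB97M-V/def2-TZVP//B3LYP-D3(BJ)/def2-SVP in the gas phase came out 7.3 kcal/mol too high. For the overall step I note a reaction energy that comes to 12.2 kcal/mol between the reactant and the product, each at its lowest located minimum, in free energy (low modes after Grimme, 1 M) at ωB97M-V/def2-TZVP//B3LYP-D3(BJ)/def2-SVP in the gas phase.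

Geometry is next, and I take the breaking bond. The reactant has H7-C7 at 1.09 Å at the reactant end of the path. The optimised saddle point has H7-C7 at 1.37 Å at the transition state. The forecast of 1.40 Å for H7-C7 came out 0.03 Å too long, which counts as a hit. Now the forming bond. The same structure has H7-O3 at 1.24 Å. The forecast of 1.24 Å for H7-O3 came out exactly right, which counts as a hit. The dienol carries H7-O3 at 0.97 Å at the product end of the path.

Now the electrons. The bond orders are of Wiberg's kind, in the IAO basis and the charges are IAO charges, at B3LYP-D3(BJ)/def2-SVP. The path starts with H7 with a charge of 0.15 e at the reactant end of the path, and the saddle point has H7 with a charge of 0.27 e at the transition state. For the carbon end I note C7 with a charge of -0.39 e at the reactant end of the path next to C7 with a charge of -0.46 e at the transition state. For the oxygen end I note O3 with a charge of -0.41 e at the reactant end of the path next to O3 with a charge of -0.45 e at the transition state.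

Then the bonds themselves. The saddle point has H7-C7 with a bond order of 0.44 and H7-O3 with a bond order of 0.42. The carbon frame has C7-C8 with a bond order of 1.37, C8-C2 with a bond order of 1.34 and C2-C9 with a bond order of 1.36. The carbonyl end has C9-O3 with a bond order of 1.36.

How far has each bond to H7 come? H7-C7 has made 56% of its change in bond order, and H7-O3 has made 51% of its change in bond order. H7-C7 and H7-O3 are about equally far along at the transition state. The calculation assigns a synchronicity of 0.95 at the transition state. Along the path the bonds change in one stage. On average the two forming and breaking bonds stand at 53% of their change in bond order at the transition state. The blind forecast that the transition state would be late does not hold: the saddle point is central.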